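In `C[N:7]1[C:4](=[O:2])[C:6](=O)[C:9](Oc2ccccc2)=[C:1]1C(F)(F)F>>C/[N:7]=[C:1](\C(F)(F)F)[C:9](Oc1ccccc1)=[C:6]=O.[C-:4]#[O+:2]`, a methyl group sits on N7, a trifluoromethyl group on C1, a phenoxy group on C9, and carbonyl oxygens on C4 and C6, the one on C4 being O2. As drawn, from left to right, this step is a loss of carbon monoxide from a pyrrole-2,3-dione to an imidoylketene. The reactant `C[N:7]1[C:4](=[O:2])[C:6](=O)[C:9](Oc2ccccc2)=[C:1]1C(F)(F)F` is a single neutral molecule built on a five-membered ring of one nitrogen and four carbons. Its ring holds a carbon-carbon double bond between C9 and C1, and the two carbonyl carbons are directly bonded to each other. The product side has two neutral molecules: the imidoylketene `C/[N:7]=[C:1](/[C:9](=[C:6]=O)Oc1ccccc1)C(F)(F)F` and carbon monoxide `[C-:4]#[O+:2]`. Two bonds break, N7-C4 and C4-C6, and both end at C4, which separates C4 from the ring with O2 still attached. No connection appears between atoms that were unbonded in the reactant. The four other ring atoms now make up an open chain in the sequence N7, C1, C9, C6, with N7 and C6 as its ends. N7-C1 rises to a double bond, and N7 becomes an imine nitrogen. C9-C1 drops to a single bond. C6-C9 rises to a double bond, and C6, double-bonded to its oxygen on both sides of the step, becomes the central carbon of the ketene unit. C4-O2, a double bond in the reactant, is drawn as a triple bond in carbon monoxide, with a formal negative charge on C4 and a formal positive charge on O2. In this class one molecule becomes two; a reaction energy here is the product side's energy less the reactant side's, taken between the separate, relaxed molecules of the two sides; energies, geometries and harmonic frequencies alike come from B3LYP-D3(BJ)/def2-SVP, gas phase. The electronic reaction energy of this step, 44.3 kcal/mol, becomes 39.7 kcal/mol with zero-point energy: the correction amounts to -4.6 kcal/mol. The correction is a change in zero-point energy, the energy that every vibration keeps even at absolute zero: where one molecule splits, some of its vibrations turn into translation and rotation of the two parts, which takes from the product side's zero-point energy. Across all classes, over 8,144 computed steps in which one molecule becomes two (none larger than 24 non-hydrogen atoms), the corrections have their median at -3.8 kcal/mol; -5.0 kcal/mol to -2.4 kcal/mol holds four in five; for a step whose class is not counted, that gives: electronic reaction energy less 3.8 kcal/mol, margin 1.4 kcal/mol. Set apart as this class, 226 counted steps show a median correction of -4.8 kcal/mol, with -5.1 kcal/mol to -4.6 kcal/mol for four in five; the step told here stands at the upper end of that range. The reaction energy with zero-point energy of a further step of this class is estimated by its electronic reaction energy less 4.8 kcal/mol, the margin being 0.3 kcal/mol, that range's farthest reach from its median; both margins are on the correction between the two kinds of energy, neither on the level's own error. On this step, by the count of molecules alone, 44.3 kcal/mol less 3.8 kcal/mol gives 40.5 kcal/mol, 0.8 kcal/mol from the computed 39.7 kcal/mol: inside the count's margin of 1.4 kcal/mol. The class's rule on this step: 44.3 kcal/mol less 4.8 kcal/mol gives 39.5 kcal/mol, 0.2 kcal/mol from the computed 39.7 kcal/mol, inside the class's margin of 0.3 kcal/mol; of the two the class's rule lands nearer. This step's electronic reaction energy is better taken from ωB97M-V/def2-TZVP, which on the same geometries gives +34.3 kcal/mol.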